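`C[C:9](C)=[CH2:1].C[C:3](=[O:8])[O:6][OH:4]>>C[C:9]1(C)[CH2:1][O:4]1.C[C:3]([OH:8])=[O:6]`

`C[C:9](CO)=[CH2:1].C[C:3](=[O:8])[O:6][OH:4]>>C[C@@:9]1(CO)[CH2:1][O:4]1.C[C:3]([OH:8])=[O:6]`

One class holds both reactions shown: taken from left to right as drawn, either one is an epoxidation of an alkene by a peracid (the Prilezhaev reaction).

Both reactions have the same peracid on the left-hand side, with C3 bearing the doubly bonded O8 and the chain O6-O4-H4. Both right-hand sides hold acetic acid beside an epoxide, a three-membered ring. The other left-hand partner is an alkene with a terminal methylene end, C1, double-bonded to C9. In the methyl member, C9 carries two methyl groups; in the hydroxymethyl member, it carries one methyl group and one hydroxymethyl group. Each right-hand side has three bonds that its left-hand side lacks: C1-O4 and C9-O4, which close the ring, and H4-O8, which belongs to the acid. O4-H4 and O4-O6 are gone. C1-C9 drops to a single bond, C3-O8 drops to a single bond, and O6-C3 rises to a double bond. The one group that is changed is on C9: a methyl group in the methyl member stands where the hydroxymethyl group stands in the hydroxymethyl member. On the left-hand side, this group is on the alkene carbon C9; on the right-hand side, it is on the same atom, now a ring carbon. Its carbon is bonded directly to C9, an atom whose bonds change, and its hydroxyl oxygen sits one bond beyond that carbon.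

A difference of 1.0 kcal/mol or less is too close to call; above that, the lower reaction energy is the more negative or less positive one; the four reaction energies are electronic energies, computed for the gas phase; reactants and products keep the structures optimised at B3LYP-D3(BJ)/def2-SVP, at whichever level their energy is computed; a reaction energy is, for both members, the difference between the separate, relaxed molecules of the two sides, left-hand side subtracted from right-hand side. At B3LYP/def2-SVP, -49.1 kcal/mol is computed as the reaction energy of the methyl member, -51.9 kcal/mol as that of the hydroxymethyl member: a difference of 2.8 kcal/mol, and the hydroxymethyl member lies lower. The methyl member's reaction energy at B3LYP-D3(BJ)/def2-SVP amounts to -49.0 kcal/mol, the hydroxymethyl member's to -52.0 kcal/mol; the two differ by 3.0 kcal/mol, with the hydroxymethyl member the lower. The difference, the hydroxymethyl member's reaction energy less the methyl member's, is what a formal exchange would cost or give: the hydroxymethyl member's reaction forwards together with the methyl member's backwards. On going from B3LYP/def2-SVP to B3LYP-D3(BJ)/def2-SVP the reaction energy of the methyl member shifts by +0.1 kcal/mol, the one of the hydroxymethyl member by -0.1 kcal/mol; the difference between the two changes by 0.2 kcal/mol, from -2.8 kcal/mol to -3.0 kcal/mol. For this class the count runs over 570 pairs, which draw on 412 reactions: the median sizes are 0.1 kcal/mol for the shift of a reaction energy and 0.1 kcal/mol for the change of a difference; in eight pairs out of ten the change stays at 0.2 kcal/mol or less; for the 315 pairs that can be ranked at B3LYP/def2-SVP, the ranking at B3LYP-D3(BJ)/def2-SVP is the same in 309, reversed in none and too close to call in 6; that count includes this pair. For one more pair from the class, estimate the difference at B3LYP-D3(BJ)/def2-SVP by the one at B3LYP/def2-SVP; eight times out of ten the two lie within 0.2 kcal/mol; the ranking is kept in 309 of 315 ranked pairs; for a single reaction energy the median shift, 0.1 kcal/mol, is not above the 0.1 kcal/mol by which a difference changes; what is measured is the change of level, not the error of either level. This pair: a change of 0.2 kcal/mol in the difference, within the 0.2 kcal/mol that covers eight pairs in ten; the ranking is the same both times: the hydroxymethyl member lies lower at B3LYP/def2-SVP and at B3LYP-D3(BJ)/def2-SVP.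

How often such an estimate holds was counted on some computed cases of the class; for further cases it may hold less often.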